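`O=[S@@:8]1[CH2:7][C:2](c2ccccc2F)=[CH:3][CH2:4][O:1]1>>O=[S:8]=[O:1].Fc1ccccc1[C:2](=[CH2:7])[CH:3]=[CH2:4]`

`O=[S@@:8]1[CH2:7][CH:2]=[CH:3][CH2:4][O:1]1>>O=[S:8]=[O:1].[CH2:7]=[CH:2][CH:3]=[CH2:4]`

One class holds both reactions shown: taken from left to right as drawn, either one is a retro-hetero-Diels-Alder loss of sulfur dioxide from a sultine to a diene.

The 2-fluorophenyl member and the hydrogen member share one skeleton: on the left-hand side of each stands a single molecule, a ring of six atoms running S8, C7, C2, C3, C4, O1 and back to S8, with a double bond between C2 and C3 and an exocyclic oxygen on S8. The right-hand side of each holds two molecules: sulfur dioxide, made up of S8, O1 and the exocyclic oxygen, and a diene with the carbon chain C7, C2, C3, C4. The changes between the two sides are the same in both members. C7-S8 breaks and C4-O1 breaks, so the ring opens into two molecules. C7-C2 rises to a double bond, C3-C4 rises to a double bond, and C2-C3 drops to a single bond. O1-S8 rises to a double bond. The one group that is changed sits on C2: the 2-fluorophenyl member carries a 2-fluorophenyl group there, the hydrogen member a hydrogen atom. C2 is thus itself an atom whose bonds change, and it is directly bonded to C7, which carries one of the breaking bonds. On the left-hand side the group stands on a ring carbon, on the right-hand side on an inner carbon of the diene.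

The four numbers rest on the structures optimised in the gas phase; lower means further towards the negative; at 1.0 kcal/mol or less apart, two reaction energies are too close to call; a reaction energy is, for both members, the difference between the separate, relaxed molecules of the two sides, left-hand side subtracted from right-hand side; what is compared throughout is the electronic reaction energy at B3LYP-D3(BJ)/def2-SVP.

The 2-fluorophenyl member has a reaction energy of 17.2 kcal/mol in the gas phase, the hydrogen member one of 14.4 kcal/mol; the difference comes to 2.8 kcal/mol, and the lower value belongs to the hydrogen member.

The reaction energies in a conductor-like polarizable continuum model of toluene are 17.5 kcal/mol (the 2-fluorophenyl member) and 14.9 kcal/mol (the hydrogen member); the difference comes to 2.6 kcal/mol, and the lower value belongs to the hydrogen member.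

On paper, the hydrogen member's reaction forwards and the 2-fluorophenyl member's backwards add up to an exchange, whose energy is the hydrogen member's reaction energy less the 2-fluorophenyl member's.

On going from the gas phase to the conductor-like model of toluene the reaction energy of the 2-fluorophenyl member shifts by +0.3 kcal/mol, the one of the hydrogen member by +0.5 kcal/mol: the difference goes from -2.8 kcal/mol to -2.6 kcal/mol, a change of 0.2 kcal/mol.

For this class the count runs over 240 pairs, which draw on 221 reactions: one reaction energy shifts by 0.3 kcal/mol and a pair's difference by 0.2 kcal/mol (median sizes); in eight pairs out of ten the difference changes by 0.4 kcal/mol at most; ranking is possible in the gas phase for 132 pairs: in the conductor-like model of toluene the ranking comes out the same in 125, opposite in none, too close to call in 7; that count includes this pair.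

In the case of one more pair from this class, the difference in the gas phase serves as the estimate in the conductor-like model of toluene, to within 0.4 kcal/mol eight times out of ten; of the 132 ranked pairs the ranking survives in 125; the 0.2 kcal/mol of a difference compares with 0.3 kcal/mol for a reaction energy on its own: larger, though not double; the accuracy of the continuum model is not what these counts test.

Carried over unchanged, this pair's difference would be off by 0.2 kcal/mol, within the 0.4 kcal/mol allowed; and the hydrogen member keeps the lower reaction energy from the gas phase to the conductor-like model of toluene.

How often such an estimate holds was counted on some computed cases of the class; for further cases it may hold less often.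

Oxidised sulfur needs a larger basis than def2-SVP. B3LYP-D3(BJ)/def2-SVP puts the gas-phase reaction energies too high: on the same geometries ωB97M-V/def2-TZVP gives +10.7 kcal/mol for the 2-fluorophenyl member and +8.8 kcal/mol for the hydrogen member.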